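Bonds to change, by label, in `CC[N+:8](=[CH2:4])[O-:7].N#C[C:9](C#N)=[CH2:1]>>CC[N:8]1[CH2:4][C:9](C#N)(C#N)[CH2:1][O:7]1`: C4-C9 forms, O7-C1 forms, C4-N8 drops to a single bond, C9-C1 drops to a single bond. As drawn, from left to right, this step is a 1,3-dipolar cycloaddition of a nitrone to an alkene. Now the partners, one at a time. The nitrone `[CH2:4]=[N+:8]([O-:7])CC` has a methylene carbon, C4, double-bonded to N8, and O7 is bonded to N8 on the other side. N8 bears a formal plus charge and an ethyl group, and O7 bears a formal minus charge. C4 carries two hydrogens and its bond to N8. O7 has N8 as its one neighbour. In the alkene `[CH2:1]=[C:9](C#N)C#N`, C1 and C9 are joined by the double bond. C1 is a methylene end with two hydrogens. C9 carries both cyano groups and has no hydrogen. The pairing as drawn puts the methylene carbon C4 of the nitrone onto the cyano-bearing carbon C9, and the oxygen O7 onto the methylene end C1. The ethyl group and the two cyano groups stand outside the list of changing bonds. At the saddle point, C4, C9, C1, O7 and N8 form a ring of five atoms. The product `CC[N:8]1[CH2:4][C:9](C#N)(C#N)[CH2:1][O:7]1` has a five-membered ring, closed by the new bonds C4-C9 and O7-C1, and as drawn it carries no formal charges. In that ring, N8 bears the ethyl group and is bonded to O7 and C4, and C9 bears both cyano groups between the methylene carbons C4 and C1. Electronic energies in the gas phase, barriers from the complex of the two partners; both levels on geometries from B3LYP-D3(BJ)/def2-SVP. From the separated molecules this step's barrier at M06-2X/def2-TZVP reads -2.6 kcal/mol: the minus sign means that the saddle point lies below them; they first bind to a complex 9.5 kcal/mol below them, and from that complex the barriers here are counted. This step's barrier reads 6.9 kcal/mol at M06-2X/def2-TZVP and 7.3 kcal/mol at ωB97M-V/def2-TZVP, a move by +0.4 kcal/mol. For that change the class's median is -0.7 kcal/mol over 386 steps computed alike; eight of ten lie between -1.1 kcal/mol and -0.1 kcal/mol; this step lies over the upper end of that span. A next step of this class computed alike: its barrier at M06-2X/def2-TZVP plus the class's median, give or take 0.6 kcal/mol, is what to expect at ωB97M-V/def2-TZVP: it held in eight of ten or more of these steps. For this step the sum did not come within the allowance: 6.2 kcal/mol, 1.1 kcal/mol from its barrier at ωB97M-V/def2-TZVP; with nothing added the two barriers lie 0.4 kcal/mol apart; this step is itself among the 386 steps counted.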